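Take what surrounds the reacting atoms in `CC(=O)c1ccc([C@H:3]([CH:1]=[CH2:5])[O:8][C:2]#[N:9])cc1>>CC(=O)c1ccc(/[CH:3]=[CH:1]/[CH2:5][N:9]=[C:2]=[O:8])cc1`. C3 bears one hydrogen, the oxygen O8, the alkene carbon C1 and a benzene ring, and that ring carries an acetyl group at the position opposite C3. O8 is capped by the cyano group, made up of C2 and N9. C1 bears one hydrogen and is doubly bonded to C5, a methylene end with no other group on it.

Which bonds change between the two drawings? One bond breaks, O8-C3, and one forms, N9-C5. In the same step C1-C5 drops to a single bond, C3-C1 rises to a double bond and C2-O8 rises to a double bond, while the triple bond N9-C2 becomes a double bond.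

The step drawn here, read from left to right, is a [3,3]-sigmatropic rearrangement of an allylic cyanate or thiocyanate to an isocyanate or isothiocyanate.

Where do the structures come from? The saddle point and the minima on both sides were optimised at B3LYP-D3(BJ)/def2-SVP, in the gas phase. At the saddle point the reacting atoms form a ring of six atoms: C3, C1, C5, N9, C2 and O8. Every other level in this text is a single point on these structures.

How high is the barrier to this rearrangement, and what does each level make of it? Unless something else is named, barriers are counted from the reactant at its lowest located minimum and given in electronic energy, in the gas phase, at B3LYP-D3(BJ)/def2-SVP. On that footing the step has a 9.7 kcal/mol barrier in electronic energy above the reactant at its lowest located minimum at B3LYP-D3(BJ)/def2-SVP in the gas phase. Taking the other levels in turn, the calculation gives an 11.1 kcal/mol barrier in electronic energy above the reactant at its lowest located minimum at B3LYP/def2-SVP//B3LYP-D3(BJ)/def2-SVP in the gas phase. Next comes a 9.8 kcal/mol barrier in electronic energy above the reactant at its lowest located minimum at B3LYP/6-31G(d)//B3LYP-D3(BJ)/def2-SVP in the gas phase. The dispersion term added to that pairing gives an 8.4 kcal/mol barrier in electronic energy above the reactant at its lowest located minimum at B3LYP-D3(BJ)/6-31G(d)//B3LYP-D3(BJ)/def2-SVP in the gas phase. The remaining level yields a 17.0 kcal/mol barrier in electronic energy above the reactant at its lowest located minimum at M06-2X/6-311+G(d,p)//B3LYP-D3(BJ)/def2-SVP in the gas phase.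

What separates the isocyanate from the cyanate in energy? The geometry's own level assigns the step a -35.5 kcal/mol reaction energy in electronic energy between the reactant and the product, each at its lowest located minimum at B3LYP-D3(BJ)/def2-SVP in the gas phase. In the same order, the calculation has a -36.2 kcal/mol reaction energy in electronic energy between the reactant and the product, each at its lowest located minimum at B3LYP/def2-SVP//B3LYP-D3(BJ)/def2-SVP in the gas phase. Then stands a -33.3 kcal/mol reaction energy in electronic energy between the reactant and the product, each at its lowest located minimum at B3LYP/6-31G(d)//B3LYP-D3(BJ)/def2-SVP in the gas phase. Next is a -32.6 kcal/mol reaction energy in electronic energy between the reactant and the product, each at its lowest located minimum at B3LYP-D3(BJ)/6-31G(d)//B3LYP-D3(BJ)/def2-SVP in the gas phase. The remaining level gives a -28.4 kcal/mol reaction energy in electronic energy between the reactant and the product, each at its lowest located minimum at M06-2X/6-311+G(d,p)//B3LYP-D3(BJ)/def2-SVP in the gas phase.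

How far, then, does each barrier lie from the one at the level of the geometry? At B3LYP-D3(BJ)/def2-SVP, in electronic energy, the D3(BJ) dispersion term lowers the barrier, counted from the reactant at its lowest located minimum, by 1.4 kcal/mol. Next, from B3LYP-D3(BJ)/def2-SVP to B3LYP/6-31G(d)//B3LYP-D3(BJ)/def2-SVP the barrier, counted from the reactant at its lowest located minimum, moves by 0.1 kcal/mol: the two values count as about the same; both barriers are in electronic energy in the gas phase. Then, from B3LYP-D3(BJ)/def2-SVP to B3LYP-D3(BJ)/6-31G(d)//B3LYP-D3(BJ)/def2-SVP the barrier, counted from the reactant at its lowest located minimum, falls by 1.3 kcal/mol; both barriers are in electronic energy in the gas phase. Finally, from B3LYP-D3(BJ)/def2-SVP to M06-2X/6-311+G(d,p)//B3LYP-D3(BJ)/def2-SVP the barrier, counted from the reactant at its lowest located minimum, rises by 7.3 kcal/mol; both barriers are in electronic energy in the gas phase.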